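Picture what the forecaster had in front of it: the two drawn structures, the list of bonds that change, and the method that was going to be used. It had no geometry, no energy, no bond order. You can put yourself in the same seat. The reactant is `C=C(C=O)C/C(C)=N\O`, and with labels it reads `C=[C:1](C/[C:9](C)=[N:5]\O)[CH:3]=O`. The product is `C=[C:1]1C[C:9]1(C)[N:5](O)[CH:3]=O`.

What has to happen? The formyl carbon C3 sits on C1 in the reactant and on N5 in the product. C1-C3 breaks, C3-N5 forms. C9-C1 forms as well, and that new bond closes a three-membered carbon ring that keeps its outside methylene group on C1. The atoms C1, C3, N5 and C9 are the ones that react.

Now the forecast. The forecaster reasoned that the three bond events would be coupled in one tight cyclic arrangement. It reasoned that the lone pair on the oxime nitrogen could attack the formyl carbon, so that this new bond should be the most favourable of the three events. The forecaster mistakenly thought that the methylene group on C1 would let the character developing there spread out as the formyl group leaves, but C1 is vinylic, and the σ orbital left behind lies at right angles to the alkene π bond. To the forecaster the substituents would help only modestly. It expected a cost like that of cleaving a carbon-carbon single bond, with the forming bonds expected to pay back only part of it. For the geometry, the forecaster pictured the breaking bond as substantially stretched but not yet gone. The ring bond should still be long, since the forecaster thought ring closure would trail the acyl transfer. With making and breaking expected to be roughly in balance, the saddle point should sit in the middle of the path.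

Now turn to the optimised saddle point, where the reacting atoms form a ring of four atoms. How stretched is the bond that breaks? At the start the calculation has C1-C3 at 1.50 Å at the reactant end of the path, and at the saddle point you find C1-C3 at 1.90 Å at the transition state. The forecast of 2.05 Å for C1-C3 is 0.15 Å longer than the calculated value and counts as a hit. What about the bond that closes the small ring? The same structure shows C9-C1 at 1.82 Å, on its way to C9-C1 at 1.47 Å at the product end of the path. On this distance, the blind forecast of 2.20 Å for C9-C1 at the transition state is 0.38 Å longer than the calculated value. The third bond comes out as C3-N5 at 1.68 Å.

How far has each bond come? A word on definitions: the bond orders are of Wiberg's kind, in the IAO basis and the charges are IAO charges, at B3LYP-D3(BJ)/def2-SVP. By that measure C9-C1 has covered 40% of the way to its product bond order at the transition state, and C3-N5 has covered 51% of the way to its product bond order. For the breaking bond, C1-C3 has covered 53% of the way to its product bond order. Across them, the three forming and breaking bonds have made 48% of their change in bond order on average. Where does that place the saddle point? The blind forecast that the transition state would be central holds: the saddle point is central.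

That leaves the height of the climb. Note the convention once: what follows is electronic energy at M06-2X/def2-TZVP on geometries from B3LYP-D3(BJ)/def2-SVP in the gas phase wherever nothing else is named, with each barrier counted from the minimum at the reactant end of the path. The product end lies at a reaction energy of 19.4 kcal/mol in electronic energy between the minima at the two ends of the path at M06-2X/def2-TZVP//B3LYP-D3(BJ)/def2-SVP in the gas phase. For the step itself the computed path has a 77.3 kcal/mol barrier in electronic energy above the minimum at the reactant end of the path at M06-2X/def2-TZVP//B3LYP-D3(BJ)/def2-SVP in the gas phase. As for the energy, the blind forecast of 48.0 kcal/mol for the barrier in electronic energy above the minimum at the reactant end of the path at M06-2X/def2-TZVP//B3LYP-D3(BJ)/def2-SVP in the gas phase lies 29.3 kcal/mol under the calculated value.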